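Allene, `C=[C:1]=[CH2:7]`, has a central carbon, C1, that bears no hydrogen and stands in two double bonds, one to the methylene end C7 and one to a second methylene end. Its partner, `C[O:6][C:2](=O)N(C)N`, has a carbonyl carbon, C2, with three neighbours: the carbonyl oxygen, the methoxy oxygen O6, and a nitrogen that carries a methyl group and an amino group. The reaction as drawn is `C=[C:1]=[CH2:7].CN(N)[C:2](=O)[O:6]C>>C=[C:1]([O:6]C)[CH2:7][C:2](=O)N(C)N`. The steps of one class all share one pattern of changing bonds between the same elements; in this step a carbon-carbon bond forms, a carbon-oxygen bond forms, a carbon-oxygen bond breaks and a carbon-carbon double bond becomes a single bond; the members are steps that start from two molecules, taken from a public data set and computed anew. In the steps of one class the same bonds change and the same ones share an atom; the members have at most 10 non-hydrogen atoms. The carbonyl carbon and the methoxy oxygen of the ester add across one of the two double bonds of allene, the one between C1 and C7. Four atoms carry the changes: C1 and C7 from allene, C2 and O6 from the ester. On the ester, C2-O6 breaks, which parts the methoxy group from the carbonyl carbon. C7-C2 forms between the methylene end of allene and the carbonyl carbon. C1-O6 forms between the central carbon of allene and the methoxy oxygen. C7-C1 drops to a single bond. At the saddle point the reacting atoms form a ring of four atoms, C1, C7, C2 and O6 in that sequence. In the product, `C=[C:1]([CH2:7][C:2](=O)N(C)N)[O:6]C`, C7 is a methylene group between C1 and C2; C1 bears the methoxy group and a double bond to the second methylene end, an enol ether; C2 bears the carbonyl oxygen and the nitrogen, a hydrazide. One level throughout, B3LYP-D3(BJ)/def2-SVP, geometries and harmonic frequencies included; 298.15 K, ideal gases at 1 atm each; in this class two molecules meet at the saddle point; each barrier is taken from the separated molecules. From electronic to Gibbs free energy a barrier adds three changes: zero-point energy, thermal enthalpy, and entropy times minus the temperature. This step has an electronic barrier of 52.7 kcal/mol; in free energy it stands at 66.0 kcal/mol: a correction of +13.3 kcal/mol. The entropy term alone comes to +13.6 kcal/mol: at the saddle point two molecules move as one unit, and free motion has turned into vibration. 170 of this class's steps give a median correction of +12.6 kcal/mol; their middle four fifths span +9.8 kcal/mol to +14.2 kcal/mol; the step told here lies inside that range. For a further step of the class: its electronic barrier plus 12.6 kcal/mol, margin 2.8 kcal/mol: enough in at least four of five counted steps. The rule's answer for this step is 65.3 kcal/mol, the calculated barrier 66.0 kcal/mol; they part by 0.7 kcal/mol: inside the margin.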